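`C/[C:5]([N:4]=[N+:7]=[N-:6])=[N:3]\c1ccc(-c2ccoc2)cc1`

What is the barrier of this step, and how does its quoted value vary with the kind of energy, the level of theory and the medium?

In the reactant, C5 bears a methyl group and the azide chain N4, N7, N6, while N3 bears a phenyl ring with a furan ring at its para position. The reaction as drawn is `C/[C:5]([N:4]=[N+:7]=[N-:6])=[N:3]\c1ccc(-c2ccoc2)cc1>>C[c:5]1[n:4][n:7][n:6][n:3]1-c1ccc(-c2ccoc2)cc1`. As drawn, from left to right, this step is an azide-tetrazole ring closure. N3-N6 is the one bond that forms. The product contains a five-membered ring.

The forecaster reasoned that the drawn imine would keep N3 and N6 close, and it expected little conformational cost. It judged that the methyl group would do little. The forecaster thought that the furan ring would slightly help N3 to attack. It also expected the aryl group to rotate somewhat out of conjugation, and it thought that these two effects would roughly cancel. The forecaster reasoned that the barrier would come from the bending of the azide at N7 and the turning of the N3 lone pair toward N6. For the energy of the reaction, the forecaster argued that the new ring and its new bond would outweigh the loss of the azide, and it expected a clearly downhill closure. The aryl group should not change that much.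

Barriers are counted from the minimum at the reactant end of the path; unless something else is named they are given in electronic energy, in the gas phase, at ωB97M-V/def2-TZVP//B3LYP-D3(BJ)/def2-SVP. On this footing, the calculation arrives at a barrier in electronic energy above the minimum at the reactant end of the path at ωB97M-V/def2-TZVP//B3LYP-D3(BJ)/def2-SVP in the gas phase that comes to 14.8 kcal/mol. Concerning the height of the climb, the blind forecast of 21.0 kcal/mol for the barrier in electronic energy above the minimum at the reactant end of the path at ωB97M-V/def2-TZVP//B3LYP-D3(BJ)/def2-SVP in the gas phase lies 6.2 kcal/mol over the calculated value.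

Zero-point energy is the vibrational energy that a molecule keeps even in its lowest state. With this term, the step has a barrier in electronic energy with zero-point energy above the minimum at the reactant end of the path at ωB97M-V/def2-TZVP//B3LYP-D3(BJ)/def2-SVP in the gas phase that comes to 14.3 kcal/mol. Next comes a barrier in enthalpy above the minimum at the reactant end of the path at ωB97M-V/def2-TZVP//B3LYP-D3(BJ)/def2-SVP in the gas phase that comes to 13.8 kcal/mol. The step then shows a barrier in free energy (harmonic, 1 atm) above the minimum at the reactant end of the path at ωB97M-V/def2-TZVP//B3LYP-D3(BJ)/def2-SVP in the gas phase that comes to 14.9 kcal/mol. The treatment of the low modes brings a barrier in free energy (low modes after Grimme, 1 atm) above the minimum at the reactant end of the path at ωB97M-V/def2-TZVP//B3LYP-D3(BJ)/def2-SVP in the gas phase that comes to 14.8 kcal/mol. The standard state brings a barrier in free energy (harmonic, 1 M) above the minimum at the reactant end of the path at ωB97M-V/def2-TZVP//B3LYP-D3(BJ)/def2-SVP in the gas phase that comes to 14.9 kcal/mol.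

Now the level of theory: on the geometries optimised at B3LYP-D3(BJ)/def2-SVP, the saddle point's and those of the minima on both sides, the barrier in electronic energy above the minimum at the reactant end of the path in the gas phase comes to 14.0 kcal/mol at B3LYP-D3(BJ)/def2-SVP, 16.6 kcal/mol at M06-2X/6-311+G(d,p), 15.6 kcal/mol at ωB97X-D/def2-SVP, 16.2 kcal/mol at ωB97X-D/def2-TZVP and 14.8 kcal/mol at ωB97M-V/def2-TZVP. Set against the geometries' own level, going from B3LYP-D3(BJ)/def2-SVP to M06-2X/6-311+G(d,p)//B3LYP-D3(BJ)/def2-SVP, in electronic energy in the gas phase, raises the barrier, counted from the minimum at the reactant end of the path, by 2.6 kcal/mol.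

Continuum media come last, and here going from the gas phase to the SMD (solvation model based on density) continuum model of acetonitrile at B3LYP-D3(BJ)/def2-SVP, in electronic energy, lowers the barrier, counted from the minimum at the reactant end of the path, by 1.3 kcal/mol.

The step ends at the tetrazole `Cc1nnnn1-c1ccc(-c2ccoc2)cc1`. The step has a reaction energy in electronic energy between the minima at the two ends of the path at ωB97M-V/def2-TZVP//B3LYP-D3(BJ)/def2-SVP in the gas phase that comes to -18.2 kcal/mol. The blind forecast of -13.0 kcal/mol for the reaction energy in electronic energy between the minima at the two ends of the path at ωB97M-V/def2-TZVP//B3LYP-D3(BJ)/def2-SVP in the gas phase lies 5.2 kcal/mol over the calculated value.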